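Look at the two sides and read the groups off the drawing: `Fc1cc(F)cc([C@:7]23O[C@H:3]([CH:5]=[CH:1]2)[C:2](C(F)(F)F)=[C:9]3C(F)(F)F)c1>>Fc1cc(F)cc(-[c:7]2o[cH:3][c:2](C(F)(F)F)[c:9]2C(F)(F)F)c1.[CH:1]#[CH:5]`. The step drawn here, read from left to right, is a retro-Diels-Alder loss of an alkyne from a 7-oxanorbornadiene to a furan.

Which groups sit at the reacting atoms? C7 carries a phenyl ring with two fluorine atoms, both meta to C7, and its neighbour C9 carries a trifluoromethyl group. C3 carries one hydrogen, and its neighbour C2 carries another trifluoromethyl group. C1 and C5 carry one hydrogen each.

What is the reactant, then? You have a bicyclic molecule in which one oxygen bridges C7 and C3. Two carbon links join the same pair of atoms: C1 and C5 form one link, C9 and C2 the other. Each link is drawn with a double bond, C5-C1 in the one and C9-C2 in the other.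

What stands on the right? You find two molecules. One is the furan, a five-membered ring of one oxygen and four carbons. The other is ethyne, built from C1 and C5 with their hydrogens.

Which bonds are gone? C7-C1 breaks, and C3-C5 breaks. Which are new? You find no newly bonded pair of atoms on the product side, and the changes that remain lie in the bonds between atoms already joined. C7-C9 rises to a double bond. C2-C3 rises to a double bond. C9-C2 drops to a single bond. C5-C1, drawn double on the left, is drawn triple on the right.

A reaction energy is the difference between the separate, relaxed molecules of the two sides; one set of geometries, optimised at B3LYP-D3(BJ)/def2-SVP, serves both levels; all energies are electronic energies in the gas phase. This step's reaction energy is 9.5 kcal/mol at M06-2X/def2-TZVP and 15.1 kcal/mol at ωB97M-V/def2-TZVP, a shift of +5.6 kcal/mol. In this class, with 242 steps counted, shifts run from +3.7 kcal/mol to +5.5 kcal/mol in eight cases of ten, with a median of +4.5 kcal/mol; this step, one of those counted, lies over that span. For a further step of this class, add 4.5 kcal/mol to the value at M06-2X/def2-TZVP, and the result estimates that step's reaction energy at ωB97M-V/def2-TZVP, usually to within 1.0 kcal/mol, as far as that span reaches from the median; the margin tells how well the one level can stand in for the other in this class, not how accurate either is. This step by the rule: 9.5 kcal/mol plus 4.5 kcal/mol comes to 14.0 kcal/mol; at ωB97M-V/def2-TZVP the calculation gives 15.1 kcal/mol, 1.1 kcal/mol away, outside the margin.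

How often such an estimate holds was counted on some computed cases of the class; for further cases it may hold less often.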